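Let us stand at the reactant end, where every bond is still as we have drawn it. On the left of the board is the diazo ketone `CC(=O)[CH:2]=[N+:6]=[N-:1]`: C2 carries one hydrogen and the acetyl group, it is double-bonded to N6, and N6, with the formal positive charge, is double-bonded to the terminal N1, which has the formal negative charge. On the right is the alkyne `COC(=O)[C:5]#[C:4]C(F)(F)F`: C5 bears the methyl ester group, C4 bears the trifluoromethyl group, and a triple bond joins them. The product we want is `COC(=O)[C:5]1=[C:4](C(F)(F)F)[C@H:2](C(C)=O)[N:6]=[N:1]1`.

We read the changes off the drawings. C2-C4 forms and N1-C5 forms, so a five-membered ring closes, made of C2, N6, N1, C5 and C4. Inside it, C2-N6 drops to a single bond, and C4-C5, triple in the alkyne, is drawn double in the product. C2 ends up with four different neighbours, a stereocentre.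

That leaves us with questions, and we write them on the board. Do the two new bonds change as a pair, or one after the other? Does the path pause anywhere between the two ends? Where along it does the top of the hill stand, and how high is it?

Two conventions, and then we walk. For the energies, what follows is electronic energy at B3LYP-D3(BJ)/def2-SVP in the gas phase wherever nothing else is named, with each barrier counted from the complex of the two partners. For the bonds, the bond orders are of Wiberg's kind, in the IAO basis.

We begin on the way up and watch the two gaps, the carbon-carbon one at the trifluoromethyl end of the alkyne and the nitrogen-carbon one at the ester end. In the calculation, 26% into the stretch of the path in which the bonds change, the electronic energy at B3LYP-D3(BJ)/def2-SVP in the gas phase stands at 14.1 kcal/mol above the complex of the two partners; C2-C4 is 2.28 Å long (bond order 0.23), N1-C5 is 2.48 Å long (0.14).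

Where is the summit from here? On the computed path the transition state comes at 35% of the stretch of the path in which the bonds change. By the same measure, judged by how far the bond changes have come, the transition state is early. As for its height, the saddle point carries a barrier in electronic energy above the complex of the two partners at B3LYP-D3(BJ)/def2-SVP in the gas phase that comes to 15.1 kcal/mol. A single-point energy on that same geometry gives a barrier in electronic energy above the complex of the two partners at ωB97M-V/def2-TZVP//B3LYP-D3(BJ)/def2-SVP in the gas phase that comes to 15.9 kcal/mol.

Now the question of pauses on the far side of the summit. The answer is that the path has a single stage.

And the sequence of the two new bonds? We follow each of them across the whole stretch, and along the path N1-C5 lags behind C2-C4. To place that on the path, C2-C4 reaches half of its change at 45% of the stretch of the path in which the bonds change, while N1-C5 reaches half of its change at 63% of that stretch.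

Finally we go to the product end and look once again at the same two contacts, now members of the ring. There, 98% into the stretch of the path in which the bonds change, the electronic energy at B3LYP-D3(BJ)/def2-SVP in the gas phase stands at 27.1 kcal/mol below the complex of the two partners; C2-C4 is 1.53 Å long (bond order 0.98), N1-C5 is 1.53 Å long (1.01).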